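The step joins `CC#[N+][O-]` and `CN(C)/C=C/C#N` to give `CC1=NO[C@@H](N(C)C)[C@@H]1C#N`; with labels it reads `C[C:8]#[N+:2][O-:6].CN(C)/[CH:9]=[CH:7]/C#N>>CN(C)[C@@H:9]1[O:6][N:2]=[C:8](C)[C@H:7]1C#N`. In the first molecule C8 carries a methyl group and is triply bonded to N2, which bears a formal positive charge, while O6 bears the formal negative charge. In the second molecule C9 carries the dimethylamino group and C7 the cyano group, one at each end of the double bond. C8-C7 forms and O6-C9 forms, so a ring closes. The product ring has five members, with the methyl group, the cyano group and the dimethylamino group on three neighbouring ring carbons.

The forecaster reasoned that the dimethylamino group pushes electron density through the double bond onto C7, and it reasoned that C9 is left as the positively polarised end. The forecaster pictured C8 as the electrophilic end of the other molecule and O6 as its nucleophilic end. The forecaster thought that each end would meet its electronic counterpart, and charge flowing from the alkene to its partner should make the climb easier than for an alkene without such groups. The forecaster argued that two new single bonds and a retained carbon-nitrogen double bond would outweigh the pi bonds given up, so that the step should release energy.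

One saddle point can carry several barriers, and a convention comes before any value: unless something else is named, an energy here is an electronic energy at ωB97M-V/def2-TZVP on geometries from B3LYP-D3(BJ)/def2-SVP in the gas phase, and a barrier is counted from the separated molecules. For the saddle point, where the reacting atoms form a ring of five atoms, the calculation finds a barrier of 11.3 kcal/mol in electronic energy above the separated molecules at ωB97M-V/def2-TZVP//B3LYP-D3(BJ)/def2-SVP in the gas phase. On the height of the climb: the blind forecast of 10.0 kcal/mol for the barrier in electronic energy above the separated molecules at ωB97M-V/def2-TZVP//B3LYP-D3(BJ)/def2-SVP in the gas phase lies 1.3 kcal/mol under the calculated value and counts as a hit. The two sides of the equation are connected by a -40.5 kcal/mol reaction energy in electronic energy between the separate, relaxed molecules of the two sides at ωB97M-V/def2-TZVP//B3LYP-D3(BJ)/def2-SVP in the gas phase. The blind forecast of -42.0 kcal/mol for the reaction energy in electronic energy between the separate, relaxed molecules of the two sides at ωB97M-V/def2-TZVP//B3LYP-D3(BJ)/def2-SVP in the gas phase lies 1.5 kcal/mol under the calculated value and counts as a hit.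

The same geometries were then evaluated with other functionals and basis sets: the barrier in electronic energy above the separated molecules in the gas phase, always with the saddle point and the minima on both sides as optimised at B3LYP-D3(BJ)/def2-SVP, comes to 7.7 kcal/mol at B3LYP-D3(BJ)/def2-SVP, 13.6 kcal/mol at B3LYP/6-31G(d), 11.6 kcal/mol at M06-2X/6-311+G(d,p), 8.3 kcal/mol at PBE0-D3(BJ)/def2-SVP and 11.3 kcal/mol at ωB97M-V/def2-TZVP. Each value can be set against the level of the geometry itself. For the first alternative, in electronic energy in the gas phase, the change from B3LYP-D3(BJ)/def2-SVP to B3LYP/6-31G(d)//B3LYP-D3(BJ)/def2-SVP raises the barrier, counted from the separated molecules, by 6.0 kcal/mol. For the second, in electronic energy in the gas phase, the change from B3LYP-D3(BJ)/def2-SVP to M06-2X/6-311+G(d,p)//B3LYP-D3(BJ)/def2-SVP raises the barrier, counted from the separated molecules, by 3.9 kcal/mol. For the third, in electronic energy in the gas phase, the change from B3LYP-D3(BJ)/def2-SVP to PBE0-D3(BJ)/def2-SVP//B3LYP-D3(BJ)/def2-SVP moves the barrier, counted from the separated molecules, by 0.6 kcal/mol, which counts as about the same.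

The medium is the remaining variable covered. With toluene, going from the gas phase to a conductor-like polarizable continuum model of toluene at B3LYP-D3(BJ)/def2-SVP, in electronic energy, raises the barrier, counted from the separated molecules, by 1.8 kcal/mol, and going from the gas phase to the SMD (solvation model based on density) continuum model of toluene at B3LYP-D3(BJ)/def2-SVP, in electronic energy, raises the barrier, counted from the separated molecules, by 3.4 kcal/mol. With acetonitrile, going from the gas phase to a conductor-like polarizable continuum model of acetonitrile at B3LYP-D3(BJ)/def2-SVP, in electronic energy, raises the barrier, counted from the separated molecules, by 3.6 kcal/mol, and going from the gas phase to the SMD (solvation model based on density) continuum model of acetonitrile at B3LYP-D3(BJ)/def2-SVP, in electronic energy, raises the barrier, counted from the separated molecules, by 4.1 kcal/mol.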